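In the reaction `COc1cccc([C:7](=O)[O:1]/[CH:5]=[CH:6]\[CH:4]=[N:9]\C)c1>>COc1cccc([C:7](=O)[N:9](C)/[CH:4]=[CH:6]\[CH:5]=[O:1])c1`, the carbonyl carbon C7 bears a benzene ring with a methoxy group meta to the point of attachment, a doubly bonded oxygen, and O1 as its third neighbour. As drawn, from left to right, this step is a 1,5-shift of an acyl group from oxygen to nitrogen. The reactant is an enol ester: O1 joins C7 to C5, which carries one hydrogen and is doubly bonded to C6. C6 carries one hydrogen and is singly bonded to C4, and O1 and C4 stand cis across C5-C6. C4 carries one hydrogen and is doubly bonded to N9, an imine nitrogen whose other substituent is a methyl group. Three carbons, C5, C6 and C4, separate O1 from N9. The product is an amide: N9 bears C7, C4 and the methyl group, N9 and C5 stand cis across C4-C6, and C5 and O1 make up an aldehyde group. N9-C7 forms and O1-C7 breaks. C5-O1 rises to a double bond, C6-C5 drops to a single bond, C4-C6 rises to a double bond, and N9-C4 drops to a single bond. Barriers are heights above the reactant at its lowest located minimum; every structure stays as optimised in the gas phase; a solvent model changes the energy alone; barriers are told in electronic energy, at B3LYP-D3(BJ)/def2-SVP. The barrier of this step is 12.9 kcal/mol in the gas phase, 11.2 kcal/mol in a conductor-like polarizable continuum model of toluene: a change of -1.7 kcal/mol. Across the 155 steps counted in this class, the barrier shifts by a median of -0.9 kcal/mol, in eight of ten steps by -1.5 kcal/mol to -0.2 kcal/mol; this step belongs to those counted and lies below that span. Should a further step of the class come up, its barrier in the gas phase less 0.9 kcal/mol stands for the one in the conductor-like model of toluene, the margin being 0.7 kcal/mol, the span's greatest distance from the median; the margin tells how well the one medium's barrier can stand in for the other's, nothing on the continuum model's accuracy; with 0.7 kcal/mol of margin on 0.9 kcal/mol, eight cases of ten share the sign of the shift, while its size runs from -1.5 kcal/mol to -0.2 kcal/mol. Taking this step as the case, 12.9 kcal/mol less 0.9 kcal/mol is 12.0 kcal/mol; in the conductor-like model of toluene the calculation finds 11.2 kcal/mol, a distance of 0.8 kcal/mol, outside the margin; the barrier in the gas phase, left as it is, lies 1.7 kcal/mol from the value computed in the conductor-like model of toluene.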